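`C[Si](C)(C)[C@@H:1]1[C:7](=O)[CH:8]=[C:9]1c1ccccn1>>C[Si](C)(C)/[CH:1]=[C:9](\c1ccccn1)[CH:8]=[C:7]=O`

`COC[C:9]1=[CH:8][C:7](=O)[C@@H:1]1[Si](C)(C)C>>COC/[C:9]([CH:8]=[C:7]=O)=[CH:1]\[Si](C)(C)C`

The pair shown is made of two reactions of a single class: each time, from left to right as drawn, an electrocyclic ring opening of a cyclobutenone to a vinylketene.

Both left-hand sides are built on the same core: a four-membered carbon ring with one ketone carbonyl, one ring double bond and a trimethylsilyl group on its saturated carbon. By labels, the ring runs C1, C7, C8, C9 and back to C1. C7 carries the carbonyl oxygen, C8 carries a hydrogen, C1 carries the trimethylsilyl group and a hydrogen, and C8 and C9 share the ring double bond. Both right-hand sides are open chains that run C7, C8, C9, C1, with the oxygen on C7 at one end and the trimethylsilyl group on C1 at the other. In each reaction C7-C1 breaks, and the ring is gone. C7-C8 rises to a double bond, and C7 then bears two double bonds, one to C8 and one to oxygen. C8-C9 drops to a single bond. C9-C1 rises to a double bond. The one group changed is the substituent on C9. In the 2-pyridyl member it is a pyridine ring joined to C9 through the ring carbon next to nitrogen. In the methoxymethyl member it is a methylene carbon bonded to C9 and bearing a methoxy group. On both sides of each reaction this group stands directly on C9, an atom whose bonds change, and C9 is bonded to both C8 and C1.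

The same structures, optimised at B3LYP-D3(BJ)/def2-SVP, are used for both kinds of energy, and the harmonic frequencies come from that level; the level B3LYP-D3(BJ)/def2-SVP and the gas phase are common to the four reaction energies; for both members the reaction energy is taken between the reactant and the product, each at its lowest located minimum, right-hand side less left-hand side; lower means more negative or less positive, and a lower member is named only where the two differ by more than 1.0 kcal/mol; free energy is meant at 298.15 K, with each molecule as an ideal gas at 1 atm.

In electronic energy the reaction energy of the 2-pyridyl member is 0.8 kcal/mol and that of the methoxymethyl member -3.8 kcal/mol; the two differ by 4.6 kcal/mol, with the methoxymethyl member the lower.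

The 2-pyridyl member's reaction energy in free energy amounts to -0.5 kcal/mol, the methoxymethyl member's to -5.5 kcal/mol; the difference comes to 5.0 kcal/mol, and the lower value belongs to the methoxymethyl member.

The methoxymethyl member's reaction energy less the 2-pyridyl member's equals the energy of an exchange on paper, in which the methoxymethyl member's reaction runs forwards and the 2-pyridyl member's backwards.

The step from electronic energy to free energy changes the reaction energy of the 2-pyridyl member by -1.3 kcal/mol and that of the methoxymethyl member by -1.7 kcal/mol; with its sign, the difference is -4.6 kcal/mol before and -5.0 kcal/mol after the change, 0.4 kcal/mol apart.

For 275 counted pairs from 256 reactions of the class, a pair's difference changes by a median of 0.5 kcal/mol, against 2.0 kcal/mol for a reaction energy alone, both as sizes; in eight pairs out of ten the change is 1.0 kcal/mol or less; for the 198 pairs that can be ranked in electronic energy, the ranking in free energy is the same in 188, reversed in none and too close to call in 10; this pair is one of the pairs counted for the class.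

For one more pair from the class, carry the difference in electronic energy over unchanged; eight times out of ten the difference in free energy lies within 1.0 kcal/mol of that; the ranking is kept in 188 of 198 ranked pairs; a difference changes by 0.5 kcal/mol in the median, a reaction energy on its own shifts by 2.0 kcal/mol: at least twice as much; the counts compare one setting with the other and give no verdict on the harmonic treatment.

Held against that rule, this pair's difference changes by 0.4 kcal/mol, within the rule's 1.0 kcal/mol; the methoxymethyl member stays the lower member, in electronic energy and in free energy.

How often such an estimate holds was counted on some computed cases of the class; for further cases it may hold less often.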